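Ring of four reacting atoms at the saddle point of `C[N:5]([CH:2]=O)[CH:1]=O>>C[N:5]=[C:1]=O.O=[CH2:2]`: C1, H1, C2 and N5, in that order round the ring. In this step, as in every member of its class, a carbon-hydrogen bond forms, a carbon-hydrogen bond breaks, a carbon-nitrogen bond breaks and a carbon-nitrogen single bond becomes a double bond; the members are steps that start from one molecule, all from two public data sets and recomputed here. The sorting looks at the changing bonds and at which of them share an atom, at nothing beyond in the molecule; the members hold up to 10 non-hydrogen atoms.

Start with the reactant, `C[N:5]([CH:2]=O)[CH:1]=O`. Its centre is N5, which carries a methyl group and two formyl groups, one through C1 and one through C2. In the reactant N5 is singly bonded to all three carbons: the methyl carbon, C1 and C2. Each of the two formyl carbons carries a doubly bonded oxygen and one hydrogen. The labels tell the two groups apart: C1 gives up its hydrogen, H1, and C2 takes it. C1-H1 breaks and the new bond C2-H1 forms, in the same step as N5-C2 breaks. N5-C1 rises to a double bond. One molecule gives two. C1 now bears two double bonds, to N5 and to its oxygen, and no hydrogen: that product is methyl isocyanate, `C[N:5]=[C:1]=O`. C2 bears two hydrogens, the former H1 among them, beside its oxygen: that product is formaldehyde, `C=O`.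

The two barriers told here count from the minimum at the reactant end of the path; in this class one molecule passes through the saddle point; all at B3LYP-D3(BJ)/def2-SVP in the gas phase, the geometries and harmonic frequencies too. The zero-point energy is the vibrational energy left at absolute zero; the saddle point's share less the starting point's is added to the electronic barrier. In electronic energy the barrier is 73.1 kcal/mol, with zero-point energy 69.0 kcal/mol: this step's correction comes to -4.1 kcal/mol. Four in five of 83 counted steps of the class show a correction from -5.1 kcal/mol to -3.6 kcal/mol, median -4.1 kcal/mol; this step's correction lies inside that range. With only the electronic barrier of a further step in hand: take off 4.1 kcal/mol, keep 1.0 kcal/mol as margin; at least four of five counted steps lay inside. Here: 73.1 kcal/mol less 4.1 kcal/mol leaves 69.0 kcal/mol, against 69.0 kcal/mol computed: 0.0 kcal/mol apart, inside the margin.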